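The bromo member is drawn as `Br[C:9]#[N+:5][O-:4].c1coc([C:3]#[N:1])n1>>Br[c:9]1[n:5][o:4][c:3](-c2ncco2)[n:1]1` and the hydrogen member as `[CH:9]#[N+:5][O-:4].c1coc([C:3]#[N:1])n1>>c1coc(-[c:3]2[o:4][n:5][cH:9][n:1]2)n1`.

Read from left to right, both reactions drawn here are of one class: each is a 1,3-dipolar cycloaddition of a nitrile oxide to a cyano group.

Both members use the same cyano partner: a five-membered oxazole ring, with its ring oxygen and ring nitrogen on either side of the carbon that carries the cyano group. In that group, C3 is the carbon and N1 the nitrogen, joined by a triple bond. The other partner in each member is a nitrile oxide, built from C9, N5 and O4. It has a triple bond C9-N5 and a single bond N5-O4, with a formal plus charge on N5 and a formal minus charge on O4. Two bonds form in each member: C9-N1 and O4-C3. No bond breaks outright: C9-N5 and N1-C3 are triple bonds in the reactants and ring bonds in the products, and O4 stays attached to N5. The one group that is changed sits directly on C9, an atom of the new bond C9-N1: a bromine atom in the bromo member, a hydrogen atom in the hydrogen member. Each product is a neutral five-membered oxadiazole ring, running C9, N5, O4, C3, N1, with the oxazole ring on C3 and the varied group still on C9.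

A gap is called only where it is larger than 1.0 kcal/mol; both kinds of energy are computed on one set of geometries, optimised at B3LYP-D3(BJ)/def2-SVP, with the harmonic frequencies from there; all barriers here come from one level, B3LYP-D3(BJ)/def2-SVP, in the gas phase; the two barriers have the same kind of zero: the separated molecules; a free energy here means 298.15 K and an ideal gas at 1 atm for every molecule; from two separated molecules a barrier in free energy also counts the free motion that is lost when the two move as one at the saddle point, which the electronic energy leaves out.

In electronic energy one finds a barrier of 9.4 kcal/mol for the bromo member and of 12.6 kcal/mol for the hydrogen member: the bromo member has the lower barrier, by 3.2 kcal/mol.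

For the bromo member the barrier in free energy is 21.2 kcal/mol, for the hydrogen member it is 23.8 kcal/mol: the two lie 2.6 kcal/mol apart, and the bromo member has the lower barrier.

Going from electronic energy to free energy, the barrier of the bromo member moves by +11.8 kcal/mol, that of the hydrogen member by +11.2 kcal/mol; the gap between the two, counted as the hydrogen member's barrier less the bromo member's, changes from +3.2 kcal/mol to +2.6 kcal/mol, by 0.6 kcal/mol.

Over 60 counted pairs, made of 45 reactions of this class, a single barrier moves by a median of 12.4 kcal/mol, the gap of a pair by a median of 0.7 kcal/mol, signs left aside; eight of ten gaps stay within 1.2 kcal/mol; 44 of the pairs have a gap that is called in electronic energy: in free energy the order is kept in 36 of these, turned round in none and too close to call in 8; the count takes in this pair too.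

When a further pair of the class is taken up, the estimate of the gap in free energy is the gap in electronic energy, to within 1.2 kcal/mol in eight cases of ten; a barrier by itself moves by 12.4 kcal/mol in the median, at least twice as far as a gap (0.7 kcal/mol); these numbers leave aside how near the harmonic treatment comes to the truth.

Here the gap moves by 0.6 kcal/mol, which is within the allowance of 1.2 kcal/mol; the bromo member has the lower barrier in electronic energy and in free energy alike: the order holds.

How often such an estimate holds was counted on some computed cases of the class; for further cases it may hold less often.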